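Exam question: follow the step `F/[CH:1]=[CH:6]/[CH:8]=[CH:5]/CCC[CH:3]=[CH2:9]>>F[C@H:1]1[CH2:9][C@H:3]2CCC[C@H:5]2[CH:8]=[CH:6]1` along its path from the reactant end to the product end, and state where its transition state lies and how high its barrier is.

The fluorine atom sits on C1, a carbon that also carries one hydrogen and is double-bonded to C6. C6 is joined to C8, and C8 is double-bonded to C5. These four carbons, C1, C6, C8 and C5, make up the diene. C6 and C8 carry one hydrogen each and no other group. C5 carries a chain of three methylene groups, and the other end of that chain sits on C3. C3 is double-bonded to C9, a methylene end with hydrogens alone. The step drawn here, read from left to right, is an intramolecular Diels-Alder reaction.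

Two bonds form. C5-C3 forms and C1-C9 forms. C8-C6 rises to a double bond. C5-C8 drops to a single bond, C6-C1 drops to a single bond and C3-C9 drops to a single bond. The drawn product holds a six-membered ring fused to a five-membered ring. In it, C9 is a ring methylene between C1 and C3, and C1, C3 and C5 are each bonded to four different groups.

For all that comes now, the level is B3LYP-D3(BJ)/def2-SVP in the gas phase, the energies are given in electronic energy and a barrier is counted from the minimum at the reactant end of the path, unless something else is named. In the same way, by bond order is meant the Wiberg bond order in the IAO basis, by charge the IAO charge.

How far apart do C5 and C3 stand, and C1 and C9, at a point near the start of the stretch? In the calculation, once 3% of the stretch of the path in which the bonds change lies behind, the electronic energy at B3LYP-D3(BJ)/def2-SVP in the gas phase has come to 8.9 kcal/mol above the minimum at the reactant end of the path; C5-C3 measures 2.73 Å (bond order 0.05), C1-C9 measures 2.62 Å (0.07).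

Where does the transition state lie? The transition state comes at 44% of the stretch of the path in which the bonds change.

How high does it stand? The calculation gives a barrier of 18.4 kcal/mol above the minimum at the reactant end of the path, in electronic energy at B3LYP-D3(BJ)/def2-SVP in the gas phase. Beside it stands a barrier of 23.4 kcal/mol above the minimum at the reactant end of the path, in electronic energy at ωB97M-V/def2-TZVP//B3LYP-D3(BJ)/def2-SVP in the gas phase.

How far have the two forming bonds come at that saddle point? The two forming bonds have made 35% of their change in bond order at the transition state, on average: by that measure (under 40% early, over 60% late) it is early; where it lies on the way, in per cent of the stretch, is another measure. The path runs in one stage.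

What are the distances between C5 and C3, and between C1 and C9, at a point near the close of the stretch? In the computed path, once 96% of the stretch of the path in which the bonds change lies behind, the electronic energy at B3LYP-D3(BJ)/def2-SVP in the gas phase has come to 22.1 kcal/mol below the minimum at the reactant end of the path; C5-C3 measures 1.76 Å (bond order 0.90), C1-C9 measures 1.62 Å (0.95). At 96% of that stretch the path is not yet at its end: the energy there lies 16.3 kcal/mol above the minimum at the product end of the path. The calculation finds a -38.4 kcal/mol reaction energy between the minima at the two ends of the path, in electronic energy at B3LYP-D3(BJ)/def2-SVP in the gas phase.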